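`NC(=[C:3]=[NH2+:2])[N:1]([O-:9])[NH:8]O`

Two bonds carry this rearrangement: N8-C3 forms and N8-N1 breaks. The starting material is `NC(=[C:3]=[NH2+:2])[N:1]([O-:9])[NH:8]O` and the product is `N/C(=[C:3](/[NH:8]O)[NH2:2])[N:1]=[O:9]`. Read off the drawings, the nitrogen N8, which bears a hydrogen and a hydroxy group, sits on N1 at the start and on C3 at the end. N1 also holds the negatively charged oxygen O9, and it is joined to the carbon that bears the free amino group. That carbon is in turn double-bonded to C3, and C3 is double-bonded to the positively charged nitrogen N2. So the migrating nitrogen moves from N1 across one carbon to C3, and the reacting atoms form a ring of four atoms at the transition state.

Two further bonds change their character in the drawings. C3-N2 drops to a single bond, which leaves N2 as a plain amino group. N1-O9 rises to a double bond, which turns the charged end into a nitroso group. The formal charges of the starting material are gone in the product.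

What is open? How high is the climb for a shift through so small a ring? Where on the path does the transition state lie? How do N8-C3 and N8-N1 stand at the points along the way?

Two conventions are needed to read the path. For the energies, unless something else is named, an energy here is an electronic energy at B3LYP-D3(BJ)/def2-SVP in the gas phase, and a barrier is counted from the minimum at the reactant end of the path. For the bonds, bond orders are Wiberg bond orders in the IAO basis.

The place to look at on the way up is the gap between N8 and C3, beside the bond that still ties N8 to N1. In the calculation, at 25% of the stretch of the path in which the bonds change the electronic energy at B3LYP-D3(BJ)/def2-SVP in the gas phase is 26.5 kcal/mol above the minimum at the reactant end of the path, with N8-C3 at 1.83 Å (bond order 0.50), N8-N1 at 1.47 Å (0.86).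

Where is the top of the hill? On this path the transition state lies at 28% of the stretch of the path in which the bonds change. By the same measure, judged by how far the bond changes have come, the transition state is early. As for the two bonds there, at the transition state, N8-C3 is further along than N8-N1. Each bond also has its own mark on the path: N8-C3 reaches half of its change at 30% of the stretch of the path in which the bonds change, and N8-N1 reaches half of its change at 46% of that stretch.

Beyond the top, the thing to watch is the distance between the two nitrogens, and what the contact of N8 with the carbon has become. The computed path shows that at 75% of the stretch of the path in which the bonds change the electronic energy at B3LYP-D3(BJ)/def2-SVP in the gas phase is 7.3 kcal/mol below the minimum at the reactant end of the path, with N8-C3 at 1.41 Å (bond order 1.04), N8-N1 at 2.14 Å (0.20).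

Do the changes come in separate bursts? According to the calculation, along the path the bonds change in one stage.

That leaves the height of the climb. The saddle point stands for a barrier in electronic energy above the minimum at the reactant end of the path at B3LYP-D3(BJ)/def2-SVP in the gas phase that comes to 26.6 kcal/mol. A single-point energy on the same geometries yields a barrier in electronic energy above the minimum at the reactant end of the path at ωB97M-V/def2-TZVP//B3LYP-D3(BJ)/def2-SVP in the gas phase that comes to 24.5 kcal/mol.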